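Student: How high is the barrier when `N#[C:4][CH2:6][C:1](N)(N)[NH2:5]` splits into `C=C(N)N` and `N#CN`, and what does the transition state look like?

Tutor: Let us begin where a forecaster began who saw only the drawn structures. The forecaster thought at once of the ring that the reacting atoms must make. The amino nitrogen N5 has to leave C1 and bind to the cyano carbon C4, while C4 has to let go of the methylene carbon C6. The atoms C1, N5, C4 and C6 therefore make up a ring of four atoms. The forecaster reasoned that such an array overlaps poorly, so that the barrier should start out high.

Then came the groups around the ring. The forecaster argued that the two remaining amino groups on C1 would spread out the positive charge that should develop there as N5 departs. It reasoned that C4 would readily take up the lone pair of the leaving nitrogen. The forecaster concluded that these effects should bring the barrier down. It thought, however, that a separation of charge would find no support from surroundings, so that the barrier should stay high enough to matter.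

For the geometry, the forecaster pictured C1-N5 as the bond that would stretch furthest at the transition state. It expected C6-C4 to be stretched too, but to a smaller extent. The forecaster judged bond making and bond breaking to be roughly in balance, and it assumed that the two sides of the reaction would lie close in energy. The transition state should therefore sit in the middle of the path.

Now to the calculation, starting with the geometry. In the starting molecule the optimised structure has C1-N5 measuring 1.46 Å at the reactant end of the path and C6-C4 measuring 1.46 Å. At the saddle point, which carries a single imaginary frequency of 464i cm-1, the bond from C1 to the leaving nitrogen comes out with C1-N5 measuring 2.11 Å at the transition state. On this distance, the forecast of 2.05 Å for C1-N5 was 0.06 Å too short, which counts as a hit. The bond between the methylene carbon and the cyano carbon is next, with C6-C4 measuring 1.54 Å. The forecast of 1.90 Å for C6-C4 was 0.36 Å too long. The new bond shows N5-C4 measuring 1.69 Å, against N5-C4 measuring 1.34 Å at the product end of the path.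

How far has each bond come in terms of electrons? A word on the measures: the bond orders are of Wiberg's kind, in the IAO basis and the charges are IAO charges, at B3LYP-D3(BJ)/def2-SVP. By that count, C1-N5 has covered 66% of the way to its product bond order at the transition state, and N5-C4 has covered 50% of the way to its product bond order. For the third bond, C6-C4 has covered 14% of the way to its product bond order. The average is telling as well: the three forming and breaking bonds have made 44% of their change in bond order on average. As for where the saddle point lies on the path, the blind forecast that the transition state would be central holds: the saddle point is central.

That leaves your question about the height. One convention beforehand: unless something else is named, an energy here is an electronic energy at ωB97M-V/def2-TZVP on geometries from B3LYP-D3(BJ)/def2-SVP in the gas phase, and a barrier is counted from the minimum at the reactant end of the path. The two fragments lie above the starting molecule, with a reaction energy of 14.9 kcal/mol in electronic energy between the minima at the two ends of the path at ωB97M-V/def2-TZVP//B3LYP-D3(BJ)/def2-SVP in the gas phase. At this level, the reaction is more uphill than the forecaster assumed when it put the two sides close in energy. The climb to the ring of four atoms comes out as a barrier of 64.4 kcal/mol in electronic energy above the minimum at the reactant end of the path at ωB97M-V/def2-TZVP//B3LYP-D3(BJ)/def2-SVP in the gas phase. Set against that number, the blind forecast of 42.0 kcal/mol for the barrier in electronic energy above the minimum at the reactant end of the path at ωB97M-V/def2-TZVP//B3LYP-D3(BJ)/def2-SVP in the gas phase was 22.4 kcal/mol too low.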